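`CC(=O)OC[C:4]1=[C:2](C)[CH2:5][S:3](=O)(=O)[CH2:8]1>>CC(=O)OC[C:4]([C:2](C)=[CH2:5])=[CH2:8].O=[S:3]=O`

`CO[C:4]1=[C:2](C)[CH2:5][S:3](=O)(=O)[CH2:8]1>>CO[C:4]([C:2](C)=[CH2:5])=[CH2:8].O=[S:3]=O`

As drawn, from left to right, either reaction is a cheletropic loss of sulfur dioxide from a 3-sulfolene to a diene.

The ring is common to both: five atoms, four carbons and one sulfur, with two oxygens on the sulfur, one carbon-carbon double bond and a methyl group on one of the alkene carbons. Going round it by the labels: C4 is double-bonded to C2, C2 carries the methyl group and is bonded to C5, C5 to S3, S3 to C8, and C8 back to C4. The same bonds change in both reactions. C5-S3 breaks and C8-S3 breaks. C5-C2 rises to a double bond, C4-C8 rises to a double bond, and C2-C4 drops to a single bond. The one group that differs sits on C4: the acetoxymethyl member has a methylene carbon there, carrying the acetate oxygen, and the methoxy member has an oxygen bonded directly to C4, with a methyl on that oxygen. C4 is one of the atoms whose carbon-carbon bonds change order, and it is next to C8, which loses its bond to S3. The products are an open-chain diene running C5, C2, C4, C8, with the group still on C4, and sulfur dioxide, which holds S3.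

All barriers here are electronic energies from one level, B3LYP-D3(BJ)/def2-SVP; both members' barriers are counted from the reactant at its lowest located minimum; both media are asked on one set of geometries, optimised in the gas phase; at 1.0 kcal/mol or less a gap counts as too close to call. The acetoxymethyl member comes to a barrier of 18.7 kcal/mol in the gas phase, the methoxy member to one of 17.9 kcal/mol: the two lie 0.8 kcal/mol apart, too close to call. In a conductor-like polarizable continuum model of acetonitrile one finds a barrier of 20.4 kcal/mol for the acetoxymethyl member and of 18.1 kcal/mol for the methoxy member: the methoxy member has the lower one, by 2.3 kcal/mol. The barriers move by +1.7 kcal/mol for the acetoxymethyl member and by +0.2 kcal/mol for the methoxy member between the gas phase and the conductor-like model of acetonitrile: the gap (the methoxy member's barrier less the acetoxymethyl member's) goes from -0.8 kcal/mol to -2.3 kcal/mol and so moves by 1.5 kcal/mol. With 397 pairs of 293 reactions of this class counted, a barrier's move has a median size of 0.9 kcal/mol, a gap's move one of 0.7 kcal/mol, and eight of ten gaps move by no more than 1.5 kcal/mol; among the 225 pairs with a called gap in the gas phase the order is the same in the conductor-like model of acetonitrile for 173, the other way round for 1 and too close to call for 51; this pair is one of those counted. Should a further pair of this class come up, carry the gap over from the gas phase to the conductor-like model of acetonitrile unchanged and allow 1.5 kcal/mol, which covers eight cases of ten; a barrier by itself moves by 0.9 kcal/mol in the median, more than a gap (0.7 kcal/mol) but less than twice as far; these numbers are on the change of medium alone, not on how true the continuum model is. With 1.5 kcal/mol, the move of this pair's gap lies within the 1.5 kcal/mol that eight of ten keep; and an order that cannot be called in the gas phase is called in the conductor-like model of acetonitrile: the lower barrier is the methoxy member's.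

How often such an estimate holds was counted on some computed cases of the class; for further cases it may hold less often.

B3LYP-D3(BJ)/def2-SVP puts the gas-phase barriers too low: on the same geometries ωB97M-V/def2-TZVP gives 32.6 kcal/mol for the acetoxymethyl member and 31.4 kcal/mol for the methoxy member.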